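`C[CH:1]=[N+:6]=[N-:3].FC(F)[C:8]#[CH:5]`

We begin with the ring of five atoms in which the bonds change, C1, N6, N3, C5 and C8, in `C[CH:1]=[N+:6]=[N-:3].FC(F)[C:8]#[CH:5]>>C[C@@H:1]1[N:6]=[N:3][CH:5]=[C:8]1C(F)F`. The step drawn here, read from left to right, is a 1,3-dipolar cycloaddition of a diazo compound to an alkyne. Let us read the left side slowly. C1 carries a methyl group and a hydrogen, and it is joined to N6, which is joined in turn to the terminal nitrogen N3. In the other molecule, C8 bears the difluoromethyl group and C5 bears a hydrogen. Reading across the arrow, two bonds form, C1-C8 and N3-C5. C1-N6 drops to a single bond. C8-C5 is drawn triple on the left and double on the right.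

How high is the saddle point between these two ends? When we say "the barrier", which kind of energy do we mean, which method, which surroundings? And how far apart do those choices place it?

We need a convention before we can quote anything, and here the level is ωB97M-V/def2-TZVP//B3LYP-D3(BJ)/def2-SVP in the gas phase, energies are told in electronic energy and a barrier is measured from the separated molecules, save where something else is named. On that footing, the calculation gives a barrier of 9.9 kcal/mol above the separated molecules, in electronic energy at ωB97M-V/def2-TZVP//B3LYP-D3(BJ)/def2-SVP in the gas phase.

Now we walk through the kinds of energy, one at a time. Zero-point energy is the vibrational energy that a molecule keeps even in its lowest vibrational state. With that term counted, the saddle point stands at a barrier of 11.1 kcal/mol above the separated molecules, in electronic energy with zero-point energy at ωB97M-V/def2-TZVP//B3LYP-D3(BJ)/def2-SVP in the gas phase. Enthalpy is next on the board, with a barrier of 10.5 kcal/mol above the separated molecules, in enthalpy at ωB97M-V/def2-TZVP//B3LYP-D3(BJ)/def2-SVP in the gas phase. Free energy brings us to a barrier of 23.4 kcal/mol above the separated molecules, in free energy (harmonic, 1 atm) at ωB97M-V/def2-TZVP//B3LYP-D3(BJ)/def2-SVP in the gas phase. The treatment of the low modes comes next, and we write down a barrier of 23.9 kcal/mol above the separated molecules, in free energy (low modes after Grimme, 1 atm) at ωB97M-V/def2-TZVP//B3LYP-D3(BJ)/def2-SVP in the gas phase. The standard state is the remaining choice, and for the harmonic treatment we have a barrier of 21.5 kcal/mol above the separated molecules, in free energy (harmonic, 1 M) at ωB97M-V/def2-TZVP//B3LYP-D3(BJ)/def2-SVP in the gas phase. With both choices made, we arrive at a barrier of 22.0 kcal/mol above the separated molecules, in free energy (low modes after Grimme, 1 M) at ωB97M-V/def2-TZVP//B3LYP-D3(BJ)/def2-SVP in the gas phase. The same comparison exists at the level of the geometries, where going from electronic energy to free energy (low modes after Grimme, 1 M) at B3LYP-D3(BJ)/def2-SVP in the gas phase raises the barrier, counted from the separated molecules, by 12.1 kcal/mol.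

Now we hold the structures still and change the method. Across the board, level after level on the same structures (the saddle point and the minima on both sides, from B3LYP-D3(BJ)/def2-SVP), the barrier in electronic energy above the separated molecules in the gas phase reads 6.2 kcal/mol at B3LYP-D3(BJ)/def2-SVP, 7.9 kcal/mol at PBE0-D3(BJ)/def2-TZVP, 10.1 kcal/mol at ωB97X-D/6-311+G(d,p), 9.1 kcal/mol at ωB97X-D/def2-SVP and 9.9 kcal/mol at ωB97M-V/def2-TZVP. Let us take the comparisons in turn. In the first, set against B3LYP-D3(BJ)/def2-SVP, PBE0-D3(BJ)/def2-TZVP//B3LYP-D3(BJ)/def2-SVP raises the barrier, counted from the separated molecules, by 1.7 kcal/mol; both barriers are in electronic energy in the gas phase. In the second, set against B3LYP-D3(BJ)/def2-SVP, ωB97X-D/def2-SVP//B3LYP-D3(BJ)/def2-SVP raises the barrier, counted from the separated molecules, by 2.9 kcal/mol; both barriers are in electronic energy in the gas phase. In the third, set against B3LYP-D3(BJ)/def2-SVP, ωB97X-D/6-311+G(d,p)//B3LYP-D3(BJ)/def2-SVP raises the barrier, counted from the separated molecules, by 3.9 kcal/mol; both barriers are in electronic energy in the gas phase.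

Last, we place a continuum around the molecules, in four ways. In the first of these, at B3LYP-D3(BJ)/def2-SVP, in electronic energy, a conductor-like polarizable continuum model of acetonitrile in place of the gas phase raises the barrier, counted from the separated molecules, by 1.4 kcal/mol. In the second, at B3LYP-D3(BJ)/def2-SVP, in electronic energy, the SMD (solvation model based on density) continuum model of acetonitrile in place of the gas phase moves the barrier, counted from the separated molecules, by 0.7 kcal/mol: the two values count as about the same. In the third, at B3LYP-D3(BJ)/def2-SVP, in electronic energy, a conductor-like polarizable continuum model of toluene in place of the gas phase moves the barrier, counted from the separated molecules, by 0.8 kcal/mol: the two values count as about the same. In the fourth, at B3LYP-D3(BJ)/def2-SVP, in electronic energy, the SMD (solvation model based on density) continuum model of toluene in place of the gas phase moves the barrier, counted from the separated molecules, by 0.4 kcal/mol: the two values count as about the same.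

And where does the step lead? We find a reaction energy of -54.8 kcal/mol between the minima at the two ends of the path, in electronic energy at B3LYP-D3(BJ)/def2-SVP in the gas phase. We also find a reaction energy of -59.0 kcal/mol between the minima at the two ends of the path, in electronic energy at ωB97M-V/def2-TZVP//B3LYP-D3(BJ)/def2-SVP in the gas phase.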